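How close could I get to the barrier of this step, and to the lengths of its changing bonds, if all I had was the drawing?

Let us begin with what the forecaster had in front of it. It could see the structures, the bonds that change, the level, the medium and what was asked, and it could see no number of the calculation. The step as drawn is `COc1cccc([C:3]#[C:1][CH2:7][O:4][S:5]C)c1>>COc1cccc([C:3](=[C:1]=[CH2:7])[S@@:5](C)=[O:4])c1`. Read the left side along its chain. A benzene ring with a methoxy group carries C3, C3 is triple-bonded to C1, C1 is joined to the methylene carbon C7, C7 to O4, O4 to S5, and S5 carries a methyl group. On the right side, S5 sits on C3 and O4 sits on S5 alone. C3-S5 forms and C7-O4 breaks. C3-C1 drops to a double bond, while C1-C7 and O4-S5 each rise to a double bond. The five atoms C3, C1, C7, O4 and S5 make up the ring of the transition state.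

The step drawn here, read from left to right, is a [2,3]-sigmatropic rearrangement of a propargylic sulfenate to an allenyl sulfoxide.

The forecaster reasoned that the oxygen-sulfur link of the reactant was weak and the sulfur-oxygen bond of the product strong. It argued that this contrast should keep the barrier down. The methoxyphenyl group on C3 should lower the barrier slightly, and the sulfur lone pair should be a willing nucleophile. C3-S5 was expected to be long because sulfur is large and the bond should be only beginning to form. C7-O4 should be clearly stretched as well. Both bonds should be partly made and partly broken, so the forecaster judged the transition state central.

Now to the calculation, and to the geometry before anything else. For the bond being made, the optimised structures show a C3-S5 distance of 1.87 Å at the product end of the path and a C3-S5 distance of 2.29 Å at the transition state. The forecast of 2.45 Å for C3-S5 was 0.16 Å too long. For the bond being broken, the path starts from a C7-O4 distance of 1.43 Å at the reactant end of the path and reaches a C7-O4 distance of 1.88 Å at the transition state. The forecast of 2.00 Å for C7-O4 was 0.12 Å too long, which counts as a hit.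

One convention comes in here: charges are IAO charges and bond orders are Wiberg bond orders in the IAO basis, at B3LYP-D3(BJ)/def2-SVP. The transition state has a C3-S5 bond order of 0.41 at the transition state and a C7-O4 bond order of 0.48. The remaining bonds of the ring show a C1-C7 bond order of 1.42, an O4-S5 bond order of 1.12 and a C3-C1 bond order of 2.22. Set against the two ends of the path, C3-S5 stands at 52% of its change in bond order, and C7-O4 stands at 50% of its change in bond order. The calculation also assigns the two bonds a synchronicity of 0.98 at the transition state. The blind forecast that the transition state would be central holds: the saddle point is central.

What does the rest of the path look like? The path has a single stage, and along the path C3-S5 and C7-O4 change together. The sulfur and oxygen atoms start with 0.33 e on S5 at the reactant end of the path and -0.50 e on O4. Then come 0.69 e on S5 at the transition state and -0.65 e on O4. The motion across the saddle point has a single imaginary frequency of 309i cm-1. C3-S5 makes up 19% of the stretching of the two forming and breaking bonds in the imaginary mode, and C7-O4 makes up 81% of the stretching of the two forming and breaking bonds in the imaginary mode.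

That leaves the energy, which is the part you asked about at the start. The level is PBE0-D3(BJ)/def2-SVP//B3LYP-D3(BJ)/def2-SVP in the gas phase and the energies are given in electronic energy, unless something else is named; a barrier is counted from the minimum at the reactant end of the path. For the step as a whole, the calculation arrives at a reaction energy in electronic energy between the minima at the two ends of the path at PBE0-D3(BJ)/def2-SVP//B3LYP-D3(BJ)/def2-SVP in the gas phase that comes to 5.9 kcal/mol. Two continuum media give a further look at the climb. Going from the gas phase to the SMD (solvation model based on density) continuum model of acetonitrile at B3LYP-D3(BJ)/def2-SVP, in electronic energy, moves the barrier, counted from the minimum at the reactant end of the path, by 0.3 kcal/mol, which counts as about the same. Going from the gas phase to the SMD (solvation model based on density) continuum model of toluene at B3LYP-D3(BJ)/def2-SVP, in electronic energy, moves the barrier, counted from the minimum at the reactant end of the path, by 0.5 kcal/mol, which counts as about the same. With the saddle point and the minima on both sides kept as optimised at B3LYP-D3(BJ)/def2-SVP, the barrier in electronic energy above the minimum at the reactant end of the path in the gas phase comes to 21.5 kcal/mol at B3LYP-D3(BJ)/def2-SVP, 16.6 kcal/mol at PBE0-D3(BJ)/def2-TZVP, 27.6 kcal/mol at ωB97X-D/def2-SVP, 22.3 kcal/mol at ωB97X-D/def2-TZVP and 21.9 kcal/mol at PBE0-D3(BJ)/def2-SVP. The blind forecast of 17.0 kcal/mol for the barrier in electronic energy above the minimum at the reactant end of the path at PBE0-D3(BJ)/def2-SVP//B3LYP-D3(BJ)/def2-SVP in the gas phase was 4.9 kcal/mol too low. Oxidised sulfur needs a larger basis than def2-SVP. With the geometries unchanged, a better level, ωB97M-V/def2-TZVP, gives this step a reaction energy of -2.2 kcal/mol. Whether the step is uphill or downhill therefore depends on the level. ωB97M-V/def2-TZVP also gives this step a barrier of 21.9 kcal/mol, though there it is not clearly the better level. By experiment this kind of rearrangement runs downhill, even where a calculation makes it uphill: in solution, propargylic sulfenates as a rule turn wholly into the allenyl sulfoxides.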